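`C[N:4]=[C:10]=[N:5]c1cccc(Cl)c1.C[C:8](=[O:6])[OH:7]`

N5-H7 forms, C10-O6 forms and O7-H7 breaks in the reaction `C[N:4]=[C:10]=[N:5]c1cccc(Cl)c1.C[C:8](=[O:6])[OH:7]>>C/[N:4]=[C:10](/[NH:5]c1cccc(Cl)c1)[O:6][C:8](C)=[O:7]`. The step drawn here, read from left to right, is an addition of a carboxylic acid to a carbodiimide over a ring of six, giving the O-acylisourea. The left side holds two molecules. One is the carbodiimide `C[N:4]=[C:10]=[N:5]c1cccc(Cl)c1`: C10 is its central carbon, and N4 and N5 are its two nitrogens. N4 carries a methyl group, and N5 carries a phenyl ring with chlorine meta to that nitrogen. The other is acetic acid `C[C:8](=[O:6])[OH:7]`, in which O6 is the carbonyl oxygen on C8 and O7 is the hydroxyl oxygen bearing H7. A methyl group sits on C8. The right side holds one molecule, the O-acylisourea `C/[N:4]=[C:10](/[NH:5]c1cccc(Cl)c1)[O:6][C:8](C)=[O:7]`, and no atom on either side carries a formal charge. H7 passes from O7 to N5, and N5 carries the former H7 beside its chlorophenyl ring on the product side. C10-O6 joins the carbonyl oxygen of the acid to the central carbon of the carbodiimide. N5-C10 drops to a single bond. O6-C8 drops to a single bond, and C8-O7 rises to a double bond. O7, the hydroxyl oxygen of the acid, is the carbonyl oxygen of the product, and O6 is the oxygen that links C8 to C10. Both reaction energies are differences between the separate, relaxed molecules of the two sides, product side less reactant side; geometries, harmonic frequencies and energies are all computed at B3LYP-D3(BJ)/def2-SVP in the gas phase; the class is one in which two molecules become one; 298.15 K, every species an ideal gas at 1 atm. For this step the calculation gives a reaction energy of -19.8 kcal/mol in electronic energy and of -4.2 kcal/mol in free energy: its correction is +15.6 kcal/mol. The entropy term alone comes to +13.6 kcal/mol: the product is one molecule where two moved and turned freely, and that motion is now vibration; zero-point energy and thermal enthalpy make up the other +2.0 kcal/mol of the correction. Leaving the class aside and counting all 22,021 computed steps in which two molecules become one, none larger than 28 non-hydrogen atoms, the corrections have their median at +18.1 kcal/mol; +16.1 kcal/mol to +19.7 kcal/mol holds four in five; for a step whose class is not counted, that gives: electronic reaction energy plus 18.1 kcal/mol, margin 2.0 kcal/mol. That margin comes from the classes counted, most of them cycloadditions, and does not hold for every class: many steps that join two molecules add only about 15 kcal/mol. Among 49 counted steps of this class the median correction is +15.1 kcal/mol; +14.5 kcal/mol to +16.5 kcal/mol holds four in five; this step lies inside that range. Knowing the class sharpens the estimate: add 15.1 kcal/mol to the electronic reaction energy of a further step to reach the one in free energy, margin 1.4 kcal/mol, as far as that range reaches from the median; such a margin covers the correction alone and says nothing of how accurate either reaction energy is. Here the rule by the count of molecules yields -1.7 kcal/mol and the calculation -4.2 kcal/mol: a gap of 2.5 kcal/mol, outside that rule's margin of 2.0 kcal/mol. The class's rule yields -19.8 kcal/mol plus 15.1 kcal/mol, that is -4.7 kcal/mol, and leaves 0.5 kcal/mol to the computed -4.2 kcal/mol: inside the class's margin of 1.4 kcal/mol; of the two the class's rule lands nearer.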